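The bonds to be made in `[CH:7]#[N+:4][CH2-:2].C[N:8]=[CH2:9]>>C[N:8]1[CH2:2][N:4]=[CH:7][CH2:9]1` are C7-C9 and C2-N8, and C9-N8 drops to a single bond. As drawn, from left to right, this step is a 1,3-dipolar cycloaddition of a nitrile ylide to an imine. In the ylide, the methine carbon C7 is joined by a triple bond to N4, which carries the formal positive charge, and N4 is joined to the methylene carbon C2, which carries the formal negative charge. In the imine, N8 bears a methyl group and is doubly bonded to the methylene carbon C9. The carbon-nitrogen triple bond of the ylide ends as a double bond. The new ring has five atoms and both formal charges are gone: N8 now bears three carbons, and C7 keeps one hydrogen. Gas phase, electronic energies, barriers from the separated molecules; the geometries come from B3LYP-D3(BJ)/def2-SVP. The barrier of this step: 4.0 kcal/mol at B3LYP-D3(BJ)/def2-SVP; 5.4 kcal/mol at B3LYP-D3(BJ)/def2-TZVP; the move, +1.4 kcal/mol. That move has a median of +1.7 kcal/mol in its class (30 steps computed alike) and runs from +1.3 kcal/mol to +2.7 kcal/mol in eight of ten: this step lies inside that span. For a next step of this class computed alike, add the class's median to its barrier at B3LYP-D3(BJ)/def2-SVP and allow 1.0 kcal/mol either way for the barrier at B3LYP-D3(BJ)/def2-TZVP: it held in eight of ten or more of these steps. With nothing added this step's barriers at B3LYP-D3(BJ)/def2-SVP and at B3LYP-D3(BJ)/def2-TZVP lie 1.4 kcal/mol apart; the class's median added gives a sum of 5.7 kcal/mol, 0.3 kcal/mol away: within the allowance. This step is one of the 30 steps counted.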